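The ring of atoms in which the bonds change has to be read from the reaction as drawn: `CC(C)(C)/[CH:7]=[N+:1](/C)[O-:3].FC(F)(F)[C:4]#[CH:5]>>CC(C)(C)[C@@H:7]1[N:1](C)[O:3][C:4](C(F)(F)F)=[CH:5]1`. As drawn, from left to right, this step is a 1,3-dipolar cycloaddition of a nitrone to an alkyne. At the saddle point the reacting atoms form a ring of five atoms, and going round it one meets C7, N1, O3, C4 and C5, with C5 joined back to C7. Three of these atoms come from the nitrone `CC(C)(C)/[CH:7]=[N+:1](/C)[O-:3]`, and two come from the alkyne `FC(F)(F)[C:4]#[CH:5]`.

In the nitrone, C7 is doubly bonded to N1. N1 carries the formal positive charge. O3 is bonded to N1 alone and carries the formal negative charge. In the alkyne, C4 and C5 are joined by a triple bond, and C5 is the terminal carbon.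

Two bonds form. C7-C5 joins the nitrone carbon to the terminal carbon of the alkyne, and O3-C4 joins the nitrone oxygen to the alkyne carbon that carries the substituent. C7-N1 drops to a single bond, and C5-C4 drops to a double bond. N1-O3 is drawn as a single bond on both sides. Every atom of the two reactants stays in the product `CN1OC(C(F)(F)F)=C[C@@H]1C(C)(C)C`, a neutral molecule with a five-membered ring of one nitrogen, one oxygen and three carbons. The formal charges of the nitrone have no counterpart in that drawing.

The groups at the reacting atoms can be read off one by one. C7 bears a tert-butyl group and one hydrogen, and the carbon next to C7 carries three methyl groups and no hydrogen. N1 bears a methyl group, which it keeps in the product. C4 bears a trifluoromethyl group, and the carbon next to C4 carries three fluorines. C5 bears one hydrogen and no other group, and O3 bears no group at all. In the product, C7 is drawn as a stereocentre with one configuration, holding N1, C5, the tert-butyl group and its hydrogen. C4 and C7 are both bonded to C5, which places the trifluoromethyl group and the tert-butyl group on the two ring carbons flanking C5.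

At B3LYP-D3(BJ)/def2-SVP in the gas phase: electronic energies, counted from the complex of the two partners; a bond's progress is the share made of its change in Wiberg bond order between the path's two ends. The barrier comes to 13.1 kcal/mol, the reaction energy to -48.9 kcal/mol. The saddle point in numbers: C7-C5 2.26 Å (bond order 0.30) and O3-C4 2.13 Å (bond order 0.28). There the two forming bonds have come 27% of their way on the mean; in its class, 223 steps computed alike, the median is 31% and eight of ten lie between 28% and 33%: this step lies at the lower edge of that span. Of these steps the half with a reaction energy of -43.3 kcal/mol or under has its saddle points at a median of 29%, the other half at 32%: in this class the bonds have come less far at the saddle points of the more downhill steps; this step is of the more downhill half. Its class beside two others computed alike, in the order of their median reaction energies; each gives that median and the median of how far the bonds have come at the saddle points: this step's own class, 223 steps: -43.3 kcal/mol, 31%; 415 steps of the kind a 1,3-dipolar cycloaddition of a nitrone to an alkene: -20.9 kcal/mol, 39%; 508 steps of the kind a [1,5]-sigmatropic hydrogen shift: -3.4 kcal/mol, 49%.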